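Let us put on the board what the forecaster could see, and what not. It could see the two drawn structures, the list of bonds that change, and the method; no number of the calculation was in view. The reactant is `[H]/N=[C:5](\C)[O:4]/[C:7](N)=[CH:1]/O` and the product is `[H]/N=[C:5](\C)[C@@H:1](O)[C:7](N)=[O:4]`.

We read the drawings for ourselves. In the reactant, C5 carries a methyl group and a doubly bonded nitrogen, and it is bonded to O4. O4 is bonded to C7, which carries an amino group and is doubly bonded to C1. C1 carries a hydroxyl group and one hydrogen. In the product, C5 stands on C1, and O4 is the doubly bonded oxygen on C7. Between the two pictures C5-O4 breaks and C1-C5 forms. C1-C7 drops to a single bond, and C7-O4 rises to a double bond. The reacting atoms C1, C7, O4 and C5 make a ring of four atoms at the saddle point.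

Now the forecast. The forecaster reasoned that a shift through four centres should be costly in itself. It thought that the trigonal migrating carbon, with its imine unit, could steady the bridging arrangement. It reasoned that the hydroxyl group and the amino group would make C1 a strong nucleophile, but it was mistaken about the hydroxyl group, which stands on C1 itself and pushes π density towards C7. The forecaster judged that the product should be the more stable side, and it reasoned that this pull would take something off the barrier. From that it guessed a barrier of intermediate height. The forecaster pictured the forming bond as long, and it expected the breaking bond to be stretched but to be the shorter of the two. The forecaster assumed that making and breaking would be about equally advanced, so it expected a central transition state.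

We turn to the geometry of the saddle point. The calculation gives 1.60 Å for C5-O4 and 2.04 Å for C1-C5 at the transition state. For what comes next we need a convention: bond orders are Wiberg bond orders in the IAO basis and charges are IAO charges, at B3LYP-D3(BJ)/def2-SVP on the data set's geometries. The calculation then shows C5-O4 with a bond order of 0.66 at the transition state and C1-C5 with a bond order of 0.37. The two bonds of the three-atom unit appear as C1-C7 with a bond order of 1.21 and C7-O4 with a bond order of 1.18. On the share of change for each: C5-O4 has made 36% of its change in bond order, and C1-C5 has made 38% of its change in bond order. On the average: the two forming and breaking bonds have made 37% of their change in bond order on average. For the charges the calculation gives a charge of 0.34 e on C5, a charge of -0.10 e on C1 and a charge of -0.40 e on O4.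

Now we need energies, and a word on how we count them: the level is B3LYP-D3/TZVP in the gas phase and the energies are given in electronic energy, unless something else is named; a barrier is counted from the reactant as the data set optimised it on its own. The RGD1 data set gives the energies, at B3LYP-D3/TZVP; ours, on the set's geometries, are the bond orders and charges, at B3LYP-D3(BJ)/def2-SVP; the set assigned the saddle point to this reaction with a trained classifier, and it reports no path followed from it at a DFT level. The data set lists this step in the opposite direction: the side told here as the reactant is the one that it lists as the product, and the barrier told here is counted from the data set's own energies of the saddle point and of that side.

How high is the saddle point? The calculation gives a barrier in electronic energy at B3LYP-D3/TZVP in the gas phase (above the reactant as the data set optimised it on its own) that comes to 46.2 kcal/mol. Between the two sides it gives a -32.3 kcal/mol reaction energy in electronic energy at B3LYP-D3/TZVP in the gas phase (between the molecules of the two sides, each as the data set optimised it on its own). For the way back it gives a reverse barrier of 78.5 kcal/mol in electronic energy at B3LYP-D3/TZVP in the gas phase (above the product as the data set optimised it on its own).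

We go down the list item by item. On the barrier: the blind forecast of 36.0 kcal/mol for the barrier in electronic energy at B3LYP-D3/TZVP in the gas phase (above the reactant as the data set optimised it on its own) came out 10.2 kcal/mol too low. On the breaking bond: the blind forecast of 1.95 Å for C5-O4 at the transition state came out 0.35 Å too long. On the forming bond: the forecast of 2.05 Å for C1-C5 came out 0.01 Å too long, which counts as a hit. On the position of the saddle point: the blind forecast that the transition state would be central does not hold: this is an early transition state.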